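`COc1ccc(/[CH:8]=[CH:7]\[O:1][CH2:2][CH:4]=[CH2:6])cc1`

The para-methoxyphenyl ring sits on C8, the far end of the enol ether double bond C8-C7, and it stands cis to O1, which joins C7 to the allyl chain C2-C4-C6. The step as drawn is `COc1ccc(/[CH:8]=[CH:7]\[O:1][CH2:2][CH:4]=[CH2:6])cc1>>COc1ccc([C@@H:8]([CH2:6][CH:4]=[CH2:2])[CH:7]=[O:1])cc1`. As drawn, from left to right, this step is a Claisen-type [3,3]-sigmatropic rearrangement of an allyl vinyl or allyl aryl ether, sulfide or amine. The new bond C8-C6 forms and O1-C2 breaks, while C7-O1 rises to a double bond and C2-C4 rises to a double bond; C8-C7 drops to a single bond and C4-C6 drops to a single bond. The product is an aldehyde, and C8 now carries the ring, the formyl carbon C7 and the allyl chain. At the saddle point of this path the six reacting atoms form a ring that lies roughly as in the boat form of cyclohexane.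

The forecaster reasoned that the aryl group on C8 would stabilise partial radical or cationic character at that carbon, so the barrier should be lower than in an unsubstituted case. It reasoned that a chair would force the cis aryl group pseudoaxial and that this would raise the chair. The boat should still suffer from eclipsing of the two allylic fragments and from flagpole interactions, and it should stay above the chair by a narrower margin than in the bare system. The forecaster reasoned that turning the enol ether into a carbonyl group would supply a strong driving force. It expected the conjugation between the aryl ring and the enol ether double bond to be lost in the product. The terminal alkene gained should be less substituted than the internal one consumed. Both effects should trim the driving force, so the step should be moderately downhill.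

The level is ωB97M-V/def2-TZVP//B3LYP-D3(BJ)/def2-SVP in the gas phase, the energies are given in electronic energy and a barrier is counted from the reactant at its lowest located minimum, unless something else is named. The calculation gives the boat saddle point a barrier of 35.4 kcal/mol at ωB97M-V/def2-TZVP//B3LYP-D3(BJ)/def2-SVP in the gas phase, in electronic energy, above the reactant at its lowest located minimum. The blind forecast of 29.0 kcal/mol for the barrier in electronic energy above the reactant at its lowest located minimum at ωB97M-V/def2-TZVP//B3LYP-D3(BJ)/def2-SVP in the gas phase came out 6.4 kcal/mol too low.

The minimum at the reactant end of the path offers a second starting point, and from it the calculation finds a barrier of 32.5 kcal/mol at ωB97M-V/def2-TZVP//B3LYP-D3(BJ)/def2-SVP in the gas phase, in electronic energy, above the minimum at the reactant end of the path.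

The same structures can also be taken to other levels. Keeping the structures of the saddle point and of the minima on both sides as B3LYP-D3(BJ)/def2-SVP gave them, the barrier in electronic energy above the reactant at its lowest located minimum in the gas phase is 27.7 kcal/mol at B3LYP-D3(BJ)/def2-SVP, 30.4 kcal/mol at B3LYP/6-31G(d), 32.0 kcal/mol at PBE0-D3(BJ)/def2-SVP, 30.8 kcal/mol at PBE0-D3(BJ)/def2-TZVP and 35.4 kcal/mol at ωB97M-V/def2-TZVP. Set against the geometry's own level, in electronic energy in the gas phase, the change from B3LYP-D3(BJ)/def2-SVP to B3LYP/6-31G(d)//B3LYP-D3(BJ)/def2-SVP raises the barrier, counted from the reactant at its lowest located minimum, by 2.7 kcal/mol. Likewise, in electronic energy in the gas phase, the change from B3LYP-D3(BJ)/def2-SVP to PBE0-D3(BJ)/def2-SVP//B3LYP-D3(BJ)/def2-SVP raises the barrier, counted from the reactant at its lowest located minimum, by 4.3 kcal/mol. In the same comparison, in electronic energy in the gas phase, the change from B3LYP-D3(BJ)/def2-SVP to PBE0-D3(BJ)/def2-TZVP//B3LYP-D3(BJ)/def2-SVP raises the barrier, counted from the reactant at its lowest located minimum, by 3.1 kcal/mol.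

The step ends with a reaction energy of -17.2 kcal/mol at ωB97M-V/def2-TZVP//B3LYP-D3(BJ)/def2-SVP in the gas phase, in electronic energy, between the minima at the two ends of the path. Beside it stands a reaction energy of -17.1 kcal/mol at ωB97M-V/def2-TZVP//B3LYP-D3(BJ)/def2-SVP in the gas phase, in electronic energy, between the reactant and the product, each at its lowest located minimum. Next comes a reaction energy of -15.4 kcal/mol at B3LYP-D3(BJ)/def2-SVP in the gas phase, in electronic energy, between the minima at the two ends of the path. For the energy of the whole step, the blind forecast of -15.0 kcal/mol for the reaction energy in electronic energy between the reactant and the product, each at its lowest located minimum at ωB97M-V/def2-TZVP//B3LYP-D3(BJ)/def2-SVP in the gas phase came out 2.1 kcal/mol too high.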